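Look for the bonds to make and break in this step, `Clc1ccccc1[S@:1]([CH2:6][CH:8]=[CH2:5])=[O:9]>>Clc1ccccc1[S:1][O:9][CH2:5][CH:8]=[CH2:6]`: C5-O9 forms and C6-S1 breaks. The step drawn here, read from left to right, is a [2,3]-sigmatropic rearrangement of an allylic sulfoxide or selenoxide (the Mislow-Evans type).

What do you have on the left? Sulfur S1 is a stereocentre as drawn, and it carries three groups: the oxygen O9 by a double bond, an aromatic ring, and the allyl chain through its methylene carbon C6. Which ring is that? It is a benzene ring with a chlorine on the carbon next to the one bonded to S1. Now walk along the chain: C6 is bonded to the methine carbon C8, and C8 is joined to the terminal methylene carbon C5 by a double bond. What do you have on the right? It is a sulfenate ester, in which S1 has two neighbours, the aromatic ring and O9, and the drawing has no stereo mark at sulfur. O9 carries the allyl chain through C5, and C6 is now the terminal methylene carbon. What happens to the other bonds? S1-O9 drops to a single bond, C5-C8 drops to a single bond, and C8-C6 rises to a double bond. And the transition state? Its reacting atoms form a ring of five atoms: S1, O9, C5, C8 and C6.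

All energies are electronic energies in the gas phase; each reaction energy is taken between the reactant and the product, each at its lowest located minimum; both levels are run on one set of geometries, from B3LYP-D3(BJ)/def2-SVP. From B3LYP-D3(BJ)/def2-SVP to ωB97M-V/def2-TZVP this step's reaction energy goes from -9.0 kcal/mol to -0.4 kcal/mol; the shift is +8.6 kcal/mol. Within the class, over 191 counted steps, the shift has its median at +8.4 kcal/mol; +2.1 kcal/mol to +10.9 kcal/mol holds eight of ten; this step is not among those counted; it lies inside that span. As to a further step of the class, the reaction energy at ωB97M-V/def2-TZVP is estimated as the one at B3LYP-D3(BJ)/def2-SVP plus 8.4 kcal/mol, give or take 6.3 kcal/mol, as far as that span reaches from the median; what the margin covers is the shift's spread among the counted steps, not the error of either level; 6.3 kcal/mol of margin on a median of 8.4 kcal/mol is more than half: what carries to a further step is the direction of the shift more than its size. On this step: -9.0 kcal/mol plus 8.4 kcal/mol gives -0.6 kcal/mol; the calculation at ωB97M-V/def2-TZVP has -0.4 kcal/mol; the two values lie 0.2 kcal/mol apart, inside the margin; if the 8.4 kcal/mol is left out, the gap comes to 8.6 kcal/mol. By experiment, the equilibrium between an allylic sulfoxide and its sulfenate usually lies on the side of the sulfoxide.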